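How do I think through this step, `c1cc(-c2noc(n2)[C@]2(C)c3c(C#N)c(N)sc3CCC2)ccc1NC([CH:5]=[CH2:7])=O.Fc1ccc(cc1)[C:1]#[N+:4][O-:8]>>C([C@@H:5]1[O:8][N:4]=[C:1](c2ccc(cc2)F)[CH2:7]1)(=O)Nc1ccc(-c2nc(on2)[C@]2(C)c3c(CCC2)sc(N)c3C#N)cc1`, from the structures?

Begin with what stands on the reacting atoms. In the substrate, `c1(c(sc2CCC[C@](C)(c3nc(no3)-c3ccc(cc3)NC([CH:5]=[CH2:7])=O)c12)N)C#N`, the alkene carbons are C5 and C7. C7 is a terminal methylene end, and C5 carries one hydrogen and the amide carbonyl; the amide nitrogen sits on a benzene ring. The thiophene ring, with its cyano and amino groups, is several bonds away from C5. In the fluorophenyl nitrile oxide, `[C:1](#[N+:4][O-:8])c1ccc(F)cc1`, C1 carries the fluorophenyl ring and is triple-bonded to N4, which is drawn with a plus sign. N4 carries O8, drawn with a minus sign.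

The reaction is a cycloaddition of a nitrile oxide to a terminal alkene.

Now compare the product, `N(c1ccc(cc1)-c1nc(on1)[C@]1(C)c2c(c(N)sc2CCC1)C#N)C([C@H:5]1[CH2:7][C:1](=[N:4][O:8]1)c1ccc(cc1)F)=O`, with these two drawings. C7-C1 forms and C5-O8 forms, so a ring closes. C7-C5 falls to a single bond. In the product, C1 and N4 are joined by a double bond.

A note on terms for what comes next: the charges and the Wiberg bond orders stem from GFN2-xTB.

That leaves several open questions. How long are C7-C1 and C5-O8 at the transition state? What bond orders do they have there? What has become of the bonds within each partner? How high is the barrier, and where does the step finish? Both energies and geometries stem from OrbMol v2, which is a neural network potential. The potential was built to copy ωB97M-V/def2-TZVPD. A small network taught on similar steps at the potential's target DFT level corrected both geometries and energies.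

Take the geometry to begin with. The transition state has lengths of 2.14 Å for C7-C1 and 2.29 Å for C5-O8. Set beside these, the computed structure on the other side has C7-C1 at 1.51 Å at the path's end, with a C5-O8 distance of 1.43 Å at the product end of the path.

The new bonds at the transition state carry a C7-C1 bond order of 0.28 at the saddle point and a C5-O8 bond order of 0.17. Within the partners, the same structure has a C7-C5 bond order of 1.65, a C1-N4 bond order of 2.05 and an N4-O8 bond order of 1.40.

Now for the energies.

Here gas-phase electronic energy is meant, counted from the isolated molecules.

The calculation returns a 10.4 kcal/mol barrier. One starting conformer underlies the barrier.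

The whole step comes to a -52.6 kcal/mol reaction energy between the separate, relaxed molecules of both sides. Not drawn is a hydrogen bond at the start and at the end, from a hydrogen on nitrogen to O8.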